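`COC[C:8]#[N+:9][CH-:7][C:5](C1CC1)=[O:1]`

Reading the reactant along its chain, C8 carries a methoxymethyl group and is joined by a triple bond to N9, the atom with the formal positive charge. Next to N9 stands C7, which bears one hydrogen and the formal negative charge. C7 is bonded to C5, and C5 carries a cyclopropyl group and a double bond to O1. The chain therefore has C8 at one end of the reacting stretch and O1 at the other.

The step as drawn is `COC[C:8]#[N+:9][CH-:7][C:5](C1CC1)=[O:1]>>COC[c:8]1[n:9][cH:7][c:5](C2CC2)[o:1]1`.

As drawn, from left to right, this step is a ring closure of a C-acyl nitrile ylide to an oxazole.

One new bond, C8-O1, closes the ring. In the same step C5-O1 drops to a single bond and C7-C5 rises to a double bond. The triple bond C8-N9 of the reactant is drawn as a ring bond in the product. The product holds a five-membered ring with the cyclopropyl and methoxymethyl groups as its substituents.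

How high is the barrier of this step, and from which point is it counted? What happens to the figure when the energy is taken at other levels on the same geometries? And where does the step end in energy?

Unless something else is named, an energy here is an electronic energy at ωB97M-V/def2-TZVP on geometries from B3LYP-D3(BJ)/def2-SVP in the gas phase and a barrier is counted from the reactant at its lowest located minimum. For this step the calculation finds a barrier that comes to 2.3 kcal/mol above the reactant at its lowest located minimum, in electronic energy at ωB97M-V/def2-TZVP//B3LYP-D3(BJ)/def2-SVP in the gas phase.

The reactant here is a single molecule. The path also begins at a minimum of its own, at the reactant end, and that point can serve as the start of the count. Taken from there, the count yields a barrier that comes to 2.3 kcal/mol above the minimum at the reactant end of the path, in electronic energy at ωB97M-V/def2-TZVP//B3LYP-D3(BJ)/def2-SVP in the gas phase.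

Now the level, with the geometries left as they stand. The barrier in electronic energy above the reactant at its lowest located minimum in the gas phase, always with the saddle point and the minima on both sides as optimised at B3LYP-D3(BJ)/def2-SVP, comes to 3.6 kcal/mol at B3LYP-D3(BJ)/def2-SVP, 4.3 kcal/mol at M06-2X/6-311+G(d,p), 4.2 kcal/mol at M06-2X/6-31G(d), 3.4 kcal/mol at PBE0-D3(BJ)/def2-SVP and 2.3 kcal/mol at ωB97M-V/def2-TZVP. The level of the geometries themselves serves as the reference for three comparisons. In the first, in electronic energy in the gas phase, the change from B3LYP-D3(BJ)/def2-SVP to M06-2X/6-311+G(d,p)//B3LYP-D3(BJ)/def2-SVP moves the barrier, counted from the reactant at its lowest located minimum, by 0.7 kcal/mol: the two values count as about the same. In the second, in electronic energy in the gas phase, the change from B3LYP-D3(BJ)/def2-SVP to M06-2X/6-31G(d)//B3LYP-D3(BJ)/def2-SVP moves the barrier, counted from the reactant at its lowest located minimum, by 0.6 kcal/mol: the two values count as about the same. In the third, in electronic energy in the gas phase, the change from B3LYP-D3(BJ)/def2-SVP to PBE0-D3(BJ)/def2-SVP//B3LYP-D3(BJ)/def2-SVP moves the barrier, counted from the reactant at its lowest located minimum, by 0.2 kcal/mol: the two values count as about the same.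

There remains the end of the path, the oxazole ring itself. The step has a reaction energy that comes to -33.3 kcal/mol between the minima at the two ends of the path, in electronic energy at B3LYP-D3(BJ)/def2-SVP in the gas phase. The step shows a reaction energy that comes to -41.7 kcal/mol between the minima at the two ends of the path, in electronic energy at ωB97M-V/def2-TZVP//B3LYP-D3(BJ)/def2-SVP in the gas phase.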